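What do the drawn structures show before any number is asked for? In `FC(F)(F)/[CH:7]=[CH:9]/[O:5][CH2:2][CH:8]=[CH2:4]` a trifluoromethyl group sits on C7, an alkene carbon joined to C9. C9 bears the ether oxygen O5. O5 is bound to the methylene carbon C2, and beyond C2 come C8 and the terminal methylene C4. The chain of reacting atoms therefore runs C7, C9, O5, C2, C8, C4, with the trifluoromethyl group at one end of it.

What has to change to reach `FC(F)(F)[C@@H:7]([CH2:4][CH:8]=[CH2:2])[CH:9]=[O:5]`? C7-C4 forms and O5-C2 breaks. C9-O5 rises to a double bond, so C9 ends as an aldehyde carbon. C2-C8 rises to a double bond. C7-C9 drops to a single bond, and C8-C4 drops to a single bond. C7 now carries four different groups and is a stereocentre in the product. At the saddle point the reacting atoms form a ring of six atoms, and its shape in the optimised structure is a chair.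

How high is the saddle point, and by which convention is that counted? For everything below, the level is B3LYP-D3(BJ)/def2-SVP in the gas phase and the energies are given in electronic energy, unless something else is named; a barrier is counted from the reactant at its lowest located minimum. The saddle point and the minima on both sides were optimised there; each other level is a single point on those geometries. A sceptic then has to ask: how far does the number depend on the level that is named with it?

Take the levels one by one. What does leaving the correction term aside, with the Pople basis, do? The answer is that in electronic energy in the gas phase, the change from B3LYP-D3(BJ)/def2-SVP to B3LYP/6-31G(d)//B3LYP-D3(BJ)/def2-SVP raises the barrier, counted from the reactant at its lowest located minimum, by 1.7 kcal/mol. And with the correction term kept in that basis? Here, in electronic energy in the gas phase, the change from B3LYP-D3(BJ)/def2-SVP to B3LYP-D3(BJ)/6-31G(d)//B3LYP-D3(BJ)/def2-SVP lowers the barrier, counted from the reactant at its lowest located minimum, by 1.8 kcal/mol. What of the triple-zeta basis? On the same geometries, in electronic energy in the gas phase, the change from B3LYP-D3(BJ)/def2-SVP to B3LYP-D3(BJ)/def2-TZVP//B3LYP-D3(BJ)/def2-SVP moves the barrier, counted from the reactant at its lowest located minimum, by 0.4 kcal/mol, which counts as about the same. Two levels with other names remain. For one of them, in electronic energy in the gas phase, the change from B3LYP-D3(BJ)/def2-SVP to PBE0-D3(BJ)/def2-TZVP//B3LYP-D3(BJ)/def2-SVP raises the barrier, counted from the reactant at its lowest located minimum, by 2.4 kcal/mol. For the other, in electronic energy in the gas phase, the change from B3LYP-D3(BJ)/def2-SVP to ωB97X-D/def2-SVP//B3LYP-D3(BJ)/def2-SVP raises the barrier, counted from the reactant at its lowest located minimum, by 6.4 kcal/mol.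

Which barriers stand behind these shifts? In the same order of levels, with the saddle point and the minima on both sides kept as optimised at B3LYP-D3(BJ)/def2-SVP, the barrier in electronic energy above the reactant at its lowest located minimum in the gas phase comes to 27.6 kcal/mol at B3LYP-D3(BJ)/def2-SVP, 29.4 kcal/mol at B3LYP/6-31G(d), 25.8 kcal/mol at B3LYP-D3(BJ)/6-31G(d), 27.2 kcal/mol at B3LYP-D3(BJ)/def2-TZVP, 30.0 kcal/mol at PBE0-D3(BJ)/def2-TZVP and 34.1 kcal/mol at ωB97X-D/def2-SVP.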